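Let us begin with what the forecaster could see and what it could not. It had the drawn structures, the bonds that change, the level and the medium, and it had no number from the calculation. We put the same thing on the board: `C[C:3]1(C)[CH:2]=[C:4](c2ccccn2)[CH:8]=[CH:9][S:1]1>>C[C:3](C)=[CH:2]/[C:4](c1ccccn1)=[CH:8]\[CH:9]=[S:1]`.

The step drawn here, read from left to right, is a six-electron ring opening of a 2H-thiopyran, in which the bond from sulfur to the saturated ring carbon breaks, to an open-chain thiocarbonyl compound with a cis middle double bond.

The ring drawn on the left has six atoms, one of them sulfur. S1 is bonded to C3 and to C9. C3 carries two methyl groups, C2 joins C3 to C4, and C4 carries the pyridyl ring. Reading across the arrow, S1-C3 breaks, S1-C9, C3-C2 and C4-C8 each rise to a double bond, and C2-C4 and C8-C9 each drop to a single bond.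

What does someone with only this drawing make of it? The forecaster reasoned that a bond from sulfur to a tertiary carbon should be long and weak. It expected the methyl groups to stabilize the alkene developing at C3, and that should ease the barrier. The forecaster judged that the pyridyl group on C4 would matter only slightly. It argued, mistakenly, that the thiocarbonyl end should be a poor sink for the electrons compared with the sulfide in the ring, when a thiocarbonyl is in fact the better electron acceptor. The forecaster concluded that the open form should lie above the closed form, and that this should push the transition state toward the product side. The forecaster guessed a value for the barrier and a stretched S1-C3 distance, and it expected the transition state to be late.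

Now we can turn to the calculation, and we take the breaking bond on its own. The optimised structures have S1-C3 measuring 1.86 Å at the reactant end of the path and S1-C3 measuring 2.60 Å at the transition state. The forecast of 2.45 Å for S1-C3 is 0.15 Å shorter than the calculated value and counts as a hit.

Next we want the height of the pass. For everything that follows, energies are given in electronic energy at PBE0-D3(BJ)/def2-TZVP//B3LYP-D3(BJ)/def2-SVP in the gas phase and a barrier is counted from the minimum at the reactant end of the path, unless something else is named. The climb out of the ring comes to a barrier of 26.2 kcal/mol in electronic energy above the minimum at the reactant end of the path at PBE0-D3(BJ)/def2-TZVP//B3LYP-D3(BJ)/def2-SVP in the gas phase. The blind forecast of 29.0 kcal/mol for the barrier in electronic energy above the minimum at the reactant end of the path at PBE0-D3(BJ)/def2-TZVP//B3LYP-D3(BJ)/def2-SVP in the gas phase lies 2.8 kcal/mol over the calculated value. For the step as a whole we write down a reaction energy that comes to 22.0 kcal/mol in electronic energy between the minima at the two ends of the path at PBE0-D3(BJ)/def2-TZVP//B3LYP-D3(BJ)/def2-SVP in the gas phase.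

What does the path look like between its ends? The path runs in one stage. To go further we need one more convention: by bond order is meant the Wiberg bond order in the IAO basis, by charge the IAO charge, at B3LYP-D3(BJ)/def2-SVP. On the sulfur side, the calculation has S1 with a charge of 0.16 e at the reactant end of the path and S1 with a charge of -0.06 e at the transition state. At the carbon end of the breaking bond we read C3 with a charge of -0.01 e at the reactant end of the path and C3 with a charge of 0.12 e at the transition state.

How far has each bond come at the saddle point? Around the chain we write S1-C9 with a bond order of 1.53, C3-C2 with a bond order of 1.47 and C4-C8 with a bond order of 1.38. Beside these go C2-C4 with a bond order of 1.30 and C8-C9 with a bond order of 1.39. The breaking bond itself stands at S1-C3 with a bond order of 0.29. S1-C3 has made 71% of its change in bond order. The blind forecast that the transition state would be late holds: the saddle point is late.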